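On the left of `O=[C:9]=[CH:8]Br.O=[N+]([O-])c1cccc([CH:2]=[O:5])c1>>O=[N+]([O-])c1cccc([C@H:2]2[C@H:8](Br)[C:9](=O)[O:5]2)c1`, C8 carries a bromine and one hydrogen and is double-bonded to C9, while C2 is an aldehyde carbon with one hydrogen, a double bond to O5 and a benzene ring bearing a nitro group in the meta position. As drawn, from left to right, this step is a [2+2] cycloaddition of a ketene with a carbonyl compound to a beta-lactone.

The ketene is a small molecule of four heavy atoms. Its C9 has two double bonds, one to C8 and one to its own oxygen, and carries no hydrogen. Its C8 holds the bromine. The aldehyde partner is an aromatic one: the nitro group stands two ring bonds away from the ring carbon that holds C2. That nitro group and the six ring carbons appear unchanged on the right of the reaction.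

Two bonds form between the molecules. C8-C2 joins the bromine-bearing carbon of the ketene to the aldehyde carbon, and C9-O5 joins the central carbon of the ketene to the aldehyde oxygen. In the same step, C8-C9 drops to a single bond and C2-O5 drops to a single bond. The oxygen on C9 keeps its double bond and becomes the carbonyl oxygen of the product.

New in the product is a four-membered ring of C2, C8, C9 and O5. C2 now bears its hydrogen, the nitrophenyl ring, O5 and C8, and C8 bears its hydrogen, the bromine, C2 and C9. In the product, C2 and C8 are stereocentres, and the drawn structure gives each a defined configuration.

Gas phase, electronic energies, barriers from the separated molecules; the geometries come from B3LYP-D3(BJ)/def2-SVP. The barrier of this step: 12.1 kcal/mol at B3LYP-D3(BJ)/def2-SVP; 18.7 kcal/mol at ωB97M-V/def2-TZVP; the move, +6.6 kcal/mol. Its class, 357 steps computed alike, has a median of +4.8 kcal/mol for that change, with eight of ten from +3.5 kcal/mol to +6.6 kcal/mol: this step lies at the upper edge of that span. What to allow for on a next step of this class computed alike: 1.8 kcal/mol around the barrier at B3LYP-D3(BJ)/def2-SVP with the class's median added, as in eight of ten or more of these steps. This step's own sum, 16.9 kcal/mol, misses its barrier at ωB97M-V/def2-TZVP by 1.8 kcal/mol: within the allowance.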